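`C[C:7](C/[C:4](N)=[CH:9]/N)=[O:6]`

In the reactant, a methyl group and a methylene group sit on the carbonyl carbon C7, which carries O6; the methylene group links C7 to C4, an alkene carbon bearing an amino group, and the alkene partner C9 bears one hydrogen and an amino group: `C[C:7](C/[C:4](N)=[CH:9]/N)=[O:6]>>C[C@:7]12C[C@@:4]1(N)[C@H:9](N)[O:6]2`. The steps classed with this one are steps that start from one molecule, taken from a public data set and computed anew; they share one pattern of bonds with it: a carbon-carbon bond forms, a carbon-oxygen bond forms, a carbon-carbon double bond becomes a single bond and a carbon-oxygen double bond becomes a single bond. The sorting looks at the changing bonds and at which of them share an atom, at nothing beyond in the molecule; the members hold up to 9 non-hydrogen atoms. The reactant is one open-chain molecule, a ketone whose carbonyl group stands one methylene group away from the double bond. Two bonds form: C7-C4 forms between the carbonyl carbon and the alkene carbon nearest to it along the chain, and C9-O6 forms between the remaining alkene carbon and the carbonyl oxygen. C4-C9 drops to a single bond, and C7-O6 drops to a single bond. At the saddle point, the reacting atoms C4, C7, O6 and C9 form a ring of four atoms. The product is bicyclic, with a three-membered carbocycle and a four-membered ring containing oxygen that share the new bond C7-C4. In it, C7 bears the methyl group, C4 the amino group, C9 a hydrogen and the amino group, and O6 is an ether oxygen between C7 and C9. On geometries from B3LYP-D3(BJ)/def2-SVP throughout: electronic energies in the gas phase, with barriers from the minimum at the reactant end of the path. Between B3LYP-D3(BJ)/def2-SVP and ωB97M-V/def2-TZVP this step's barrier moves by -1.7 kcal/mol: from 56.0 kcal/mol to 54.3 kcal/mol. The class's own record, 118 steps computed alike: a median move of -2.7 kcal/mol, eight of ten from -4.7 kcal/mol to -1.2 kcal/mol: this step lies inside that span. For a next step computed alike expect the barrier at ωB97M-V/def2-TZVP within 2.0 kcal/mol of its barrier at B3LYP-D3(BJ)/def2-SVP plus the class's median: in the class itself that held for eight of ten or more of the steps. If nothing is added, this step's barrier at B3LYP-D3(BJ)/def2-SVP is 1.7 kcal/mol off the one at ωB97M-V/def2-TZVP; the sum with the median, 53.3 kcal/mol, is 1.0 kcal/mol off, within the allowance. The 118 steps counted include this step.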